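Read the groups around the reacting atoms in the drawing: `C(n1c(c2c(n(c1=O)C(C)C)[n:2]cc1C(C3[C@H]4CC[C@H](C4)C=3C(=O)c12)=O)=O)(C)C.[CH2:1](C(=O)NC)[Cl:8]>>C1[C@H]2CC[C@@H]1C1=C2C(=O)c2c3c(n(C(C)C)c(=O)n(C(C)C)c3[n+:2]([CH2:1]C(=O)NC)cc2C1=O)=O.[Cl-:8]`. C1 is a methylene carbon. Besides its two hydrogens it carries Cl8 and the carbonyl carbon of an amide, whose nitrogen bears a methyl group. N2 is a ring nitrogen with no substituent of its own in the substrate. One neighbour of N2 is a ring carbon with one hydrogen. The other neighbour is a fusion carbon shared with a second six-membered ring, the one with two carbonyl groups, and that carbon carries a ring nitrogen with an isopropyl group.

The step is a halide displacement at carbon by a pyridine-type ring nitrogen.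

In the drawn product, N2 bears the methylene group and a formal positive charge, and Cl8 stands alone as chloride. Two bonds change: N2-C1 forms and C1-Cl8 breaks. What is open? How long are these two bonds at the transition state? Does the nitrogen come in on the line of the departing chlorine? How much bonding does each bond hold there? Which partner gives up electrons, and how large is the barrier?

Take the outer pictures for comparison. The reactant has a C1-Cl8 distance of 1.79 Å at the path's start, and the product has N2-C1 of length 1.48 Å at the product end of the path. The saddle point shows 1.87 Å for N2-C1 and 2.45 Å for C1-Cl8 in the transition state. For the line of attack, the computed structure shows N2-C1-Cl8 at 173° in the transition state.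

Now the bonding in that same picture, where GFN2-xTB gave both the charges and the Wiberg bond orders. The two bonds carry a bond order of 0.49 for N2-C1 at the transition state and a bond order of 0.37 for C1-Cl8.

Which partner supplies the electrons? In the calculation, the substrate has given up charge at the saddle point, and the chloroacetamide has taken up charge at the transition state.

How high is this step?

The neural network potential OrbMol v2 yielded both energies and geometries. Gas-phase electronic energy is meant, measured from the two partners' complex, except where stated. The computation finds a barrier that comes to 51.3 kcal/mol. The path was traced from a single initial conformer. The potential aims to copy ωB97M-V with def2-TZVPD.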